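Look at what sits on the reacting atoms in `COc1ccc([CH:7]=[N+:3]=[N-:4])cc1.FC[C:8]#[CH:6]>>COc1ccc([C@@H:7]2[N:3]=[N:4][C:8](CF)=[CH:6]2)cc1`. C7 carries the para-methoxyphenyl ring and one hydrogen, and it is joined to N3, and N3 to the end nitrogen N4. On the other partner, C6 is the bare alkyne end with its hydrogen, while C8 carries the fluoromethyl group.

The step drawn here, read from left to right, is a 1,3-dipolar cycloaddition of a diazo compound to an alkyne.

What must change? C7-C6 and N4-C8 are the two bonds that form, C7-N3 drops to a single bond, and C6-C8 drops from a triple to a double bond. The product is a ring of five atoms: C7, N3, N4, C8 and C6.

From the structures alone, how high should the climb be? The forecaster argued that diazo additions to alkynes should be somewhat slower than additions to comparably activated alkenes. The forecaster reasoned that this alkyne carried no strong conjugating acceptor and that the fluoromethyl group helped only inductively. The forecaster expected the methoxyphenyl conjugation to stabilise the diazo reactant, and it reasoned that part of this conjugation would be lost as C7 pyramidalised. And where should the step end? The forecaster reasoned that two pi bonds would be traded for two new bonds. It expected an exothermic balance, more so than with an alkene partner.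

Now for the calculation. Before any energy, fix the convention: unless something else is named, barriers are counted from the separated molecules and given in electronic energy, in the gas phase, at ωB97M-V/def2-TZVP//B3LYP-D3(BJ)/def2-SVP. Your starting value is a barrier of 12.4 kcal/mol above the separated molecules, in electronic energy at ωB97M-V/def2-TZVP//B3LYP-D3(BJ)/def2-SVP in the gas phase. The blind forecast of 14.0 kcal/mol for the barrier in electronic energy above the separated molecules at ωB97M-V/def2-TZVP//B3LYP-D3(BJ)/def2-SVP in the gas phase turned out 1.6 kcal/mol too high, which counts as a hit.

What happens when you leave bare electronic energy? Zero-point energy is the first stop, with a barrier of 13.3 kcal/mol above the separated molecules, in electronic energy with zero-point energy at ωB97M-V/def2-TZVP//B3LYP-D3(BJ)/def2-SVP in the gas phase. Enthalpy comes next and shows a barrier of 12.9 kcal/mol above the separated molecules, in enthalpy at ωB97M-V/def2-TZVP//B3LYP-D3(BJ)/def2-SVP in the gas phase. Free energy is the third stop, and its harmonic form gives a barrier of 25.3 kcal/mol above the separated molecules, in free energy (harmonic, 1 atm) at ωB97M-V/def2-TZVP//B3LYP-D3(BJ)/def2-SVP in the gas phase. Low modes treated after Grimme give a barrier of 26.2 kcal/mol above the separated molecules, in free energy (low modes after Grimme, 1 atm) at ωB97M-V/def2-TZVP//B3LYP-D3(BJ)/def2-SVP in the gas phase. For the free energy of dissolved species, the standard state is a concentration of unit molarity for every species. On that footing the harmonic free energy stands at a barrier of 23.4 kcal/mol above the separated molecules, in free energy (harmonic, 1 M) at ωB97M-V/def2-TZVP//B3LYP-D3(BJ)/def2-SVP in the gas phase. With the low modes after Grimme you arrive at a barrier of 24.3 kcal/mol above the separated molecules, in free energy (low modes after Grimme, 1 M) at ωB97M-V/def2-TZVP//B3LYP-D3(BJ)/def2-SVP in the gas phase.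

Where did all these counts begin? At the separated molecules. The two partners also form a complex, and from there the calculation reports a barrier of 16.5 kcal/mol above the complex of the two partners, in electronic energy at ωB97M-V/def2-TZVP//B3LYP-D3(BJ)/def2-SVP in the gas phase. That same zero in free energy carries a barrier of 18.6 kcal/mol above the complex of the two partners, in free energy (low modes after Grimme, 1 M) at ωB97M-V/def2-TZVP//B3LYP-D3(BJ)/def2-SVP in the gas phase.

Where does the step lead? The path shows a -46.7 kcal/mol reaction energy between the minima at the two ends of the path, in electronic energy at B3LYP-D3(BJ)/def2-SVP in the gas phase. The same path shows a -51.8 kcal/mol reaction energy between the minima at the two ends of the path, in electronic energy at ωB97M-V/def2-TZVP//B3LYP-D3(BJ)/def2-SVP in the gas phase. The two sides show a -55.9 kcal/mol reaction energy between the separate, relaxed molecules of the two sides, in electronic energy at ωB97M-V/def2-TZVP//B3LYP-D3(BJ)/def2-SVP in the gas phase. The blind forecast of -45.0 kcal/mol for the reaction energy in electronic energy between the separate, relaxed molecules of the two sides at ωB97M-V/def2-TZVP//B3LYP-D3(BJ)/def2-SVP in the gas phase turned out 10.9 kcal/mol too high.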